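Look at the two drawn reactions before anything else. The hydroxy member is `C[c:6]1[c:5](O)[c:1](O)[nH][cH:7]1>>C[C:6]1=[C:5](O)[C:1]2(O)N[CH:7]12`, and the amino member is `C[c:6]1[c:5](N)[c:1](O)[nH][cH:7]1>>C[C:6]1=[C:5](N)[C:1]2(O)N[CH:7]12`. What do you see on the reacting atoms? C1 carries a hydroxy group and is bonded to the ring nitrogen. C7 carries a hydrogen and is bonded to that same nitrogen from the other side. C6 carries a methyl group. The one position that varies is C5, the neighbour of C1 in the ring: a hydroxy group in `C[c:6]1[cH:7][nH][c:1](O)[c:5]1O`, an amino group in `C[c:6]1[cH:7][nH][c:1](O)[c:5]1N`. The new bond is C1-C7, which forms across the ring. C5 itself takes no part in that new bond; it sits next to an atom that does.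

What would you say about the two barriers from the structures alone? A forecaster who saw no number tried it. The forecaster reasoned that the varied group is not involved in bond making, so that any difference should come from how the group stabilises the reactant relative to the transition state. It reasoned that extra donation into the intact ring would bring limited benefit. The forecaster argued that the group would end up on a localised double bond, where the amino group should conjugate more effectively than the hydroxy group. The forecaster therefore expected the amino member to have the lower barrier, by a gap it guessed as well.

You need a convention before any energy: barriers are counted from the minimum at the reactant end of the path; unless something else is named they are given in electronic energy, in the gas phase, at ωB97M-V/def2-TZVP//B3LYP-D3(BJ)/def2-SVP. On the order of the two members, the blind forecast that the amino member would have the lower barrier does not hold: the barrier in electronic energy above the minimum at the reactant end of the path at ωB97M-V/def2-TZVP//B3LYP-D3(BJ)/def2-SVP in the gas phase for the hydroxy member, 90.9 kcal/mol, is lower than that for the amino member, 93.0 kcal/mol. As for the size of the gap, the blind forecast of 1.5 kcal/mol for the gap by which the amino member would lie below the other, both barriers taken in electronic energy above the minimum at the reactant end of the path at ωB97M-V/def2-TZVP//B3LYP-D3(BJ)/def2-SVP in the gas phase, came out 3.6 kcal/mol too large. Going from one member to the other, the barrier in electronic energy above the minimum at the reactant end of the path at ωB97M-V/def2-TZVP//B3LYP-D3(BJ)/def2-SVP in the gas phase of the hydroxy member lies 2.1 kcal/mol below that of the amino member.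

Now turn to the saddle points. Where on the path do they lie? In the calculation the transition state is central in both members. A word on terms comes next: by bond order is meant the Wiberg bond order in the IAO basis, by charge the IAO charge, at B3LYP-D3(BJ)/def2-SVP. How far has the new bond come, and what sits on its two ends? The optimised structures show that the two members are about the same in the share of its change in bond order that C1-C7 has made, the charge on C1 and the charge on C7, all at the transition state.

Where does the step end? Between the end points of the path, the reaction energy in electronic energy between the minima at the two ends of the path at ωB97M-V/def2-TZVP//B3LYP-D3(BJ)/def2-SVP in the gas phase for the amino member, 66.7 kcal/mol, is higher than that for the hydroxy member, 64.6 kcal/mol.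

You may also ask how the geometry's own level sees the pair. There the calculation has a barrier for the hydroxy member of 93.4 kcal/mol in electronic energy above the minimum at the reactant end of the path at B3LYP-D3(BJ)/def2-SVP in the gas phase. Beside it stands a barrier for the amino member of 96.0 kcal/mol in electronic energy above the minimum at the reactant end of the path at B3LYP-D3(BJ)/def2-SVP in the gas phase.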